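The bonds of this step change in a ring of six carbon atoms, a chair at the saddle point, and the reaction as drawn is `C/[CH:7]=[CH:3]/[CH2:5][CH2:1]/[CH:6]=[CH:8]/Br>>C[C@@H:7]([CH:3]=[CH2:5])[C@@H:8](Br)[CH:6]=[CH2:1]`. As drawn, from left to right, this step is a Cope rearrangement.

Start with the left-hand side, the way I read any substrate on a page. It is an open chain of seven carbons carrying one bromine, with double bonds at C7-C3 and C6-C8, both drawn trans. Two methylene carbons, C5 and C1, stand between those double bonds and are bonded to each other. The chain ends in a methyl group on C7 at one side and in the bromine on C8 at the other. Walk along the six reacting carbons and the connections are plain: C7 to C3, C3 to C5, C5 to C1, C1 to C6, C6 to C8. The one link missing is between C8 and C7. Neither molecule as drawn contains a ring.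

Now the changes, bond by bond. C7-C8 forms, joining the two carbons that carry the substituents. C5-C1 breaks, and the two methylene carbons part company. That makes one bond made and one bond lost. The other four bonds among these atoms change order: C3-C5 rises to a double bond, C1-C6 rises to a double bond, C7-C3 drops to a single bond and C6-C8 drops to a single bond.

The right-hand side is again an open chain, six carbons long, with the methyl group as its branch. C7 and C8 are now neighbours in the middle of that chain, and both are stereocentres, each drawn with a defined configuration. C3 and C5 make up one terminal alkene, with its methylene end at C5, and C6 and C1 make up the other, with its methylene end at C1.

As for what sits at the reacting atoms, the substituents stand on two of the six: the methyl group on C7 and the bromine on C8. C3 and C6 each carry one hydrogen, C5 and C1 carry two each, and C7 and C8 each carry one hydrogen beside their group.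

At B3LYP-D3(BJ)/def2-SVP in the gas phase: electronic energies, counted from the minimum at the reactant end of the path; a bond's progress is the share made of its change in Wiberg bond order between the path's two ends. This step's barrier is 33.6 kcal/mol and its reaction energy +1.0 kcal/mol. The saddle point in numbers: C7-C8 2.11 Å (bond order 0.46) and C5-C1 2.15 Å (bond order 0.41). On the mean the two forming and breaking bonds have come 53% of their way at the saddle point; the 509 steps of its class computed alike show a median of 49%, eight of ten between 47% and 53%: this step lies at the upper edge of that span, within a point of its end. Up to a reaction energy of -2.0 kcal/mol, their median, these steps make up the half with the lower reaction energies, with saddle points at a median of 48%; the other half at 50%: in this class the bonds have come less far at the saddle points of the steps with the lower reaction energies; this step is of the half with the higher reaction energies. Beside two other classes computed alike, from the most downhill on, each with its median reaction energy and the median of how far the bonds have come at its saddle points: 145 steps of the kind a 1,3-dipolar cycloaddition of an azide to an alkyne: -66.6 kcal/mol, 22%; 45 steps of the kind a 1,3-dipolar cycloaddition of an azimine to an alkene: -26.9 kcal/mol, 39%; this step's own class, 509 steps: -2.0 kcal/mol, 49%. In this step's class the bonds have come within 4 points of the class's median in eight of ten or more of the steps: so much to allow for on a next step of the class; less far the lower that next step's reaction energy.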